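Read as drawn, the case begins with two molecules. The ethyl member pairs the nitrone `CC[N+:3](=[CH2:8])[O-:1]` with the nitroalkene `O=[N+]([O-])[C:5]1=[CH:4]CCC1`, and the reaction is drawn as `CC[N+:3](=[CH2:8])[O-:1].O=[N+]([O-])[C:5]1=[CH:4]CCC1>>CC[N:3]1[CH2:8][C@:5]2([N+](=O)[O-])CCC[C@@H:4]2[O:1]1`. In the nitrone, N3 carries a formal positive charge, a double bond to the methylene carbon C8, a single bond to the negatively charged O1, and the ethyl group. In the nitroalkene, C5 and C4 are the two carbons of the ring double bond, in a ring of five atoms; C5 bears the nitro group and C4 bears one hydrogen. The cyclopropyl member alters one group: its nitrone is `C1CC1[N+:3](=[CH2:8])[O-:1]`, with the nitroalkene and the labels unchanged.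

Two bonds form, C8-C5 and O1-C4. The new ring holds O1, N3, C8, C5 and C4, five atoms in all. C8-N3 drops to a single bond, and C5-C4 drops to a single bond. The varied group stands on N3, which keeps its three neighbours as drawn. N3 sits next to C8 and O1, the two nitrone atoms that each gain a bond.

From the structures alone, the forecaster reasoned that a cyclopropyl group on N3 would be a slightly better donor than an ethyl group. It thought the effect relayed through the positive nitrogen would be weak. A rigid cyclopropyl group might meet a little more contact with the approaching alkene, while an ethyl group could rotate its methyl away. The forecaster expected these small effects to largely cancel, and it expected the two barriers to come out about the same with a small gap.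

Energies are given in electronic energy at ωB97M-V/def2-TZVP//B3LYP-D3(BJ)/def2-SVP in the gas phase and a barrier is counted from the separated molecules, unless something else is named. For the two barriers, the blind forecast that the two barriers would come out about the same does not hold: the barrier in electronic energy above the separated molecules at ωB97M-V/def2-TZVP//B3LYP-D3(BJ)/def2-SVP in the gas phase for the cyclopropyl member, 4.2 kcal/mol, is higher than that for the ethyl member, 2.3 kcal/mol. The barrier in electronic energy above the separated molecules at ωB97M-V/def2-TZVP//B3LYP-D3(BJ)/def2-SVP in the gas phase of the cyclopropyl member lies 1.9 kcal/mol above that of the ethyl member. The blind forecast of 0.4 kcal/mol for the gap between the two barriers in electronic energy above the separated molecules at ωB97M-V/def2-TZVP//B3LYP-D3(BJ)/def2-SVP in the gas phase came out 1.5 kcal/mol too small.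

The transition states come next. The charges are IAO charges and the bond orders are of Wiberg's kind, in the IAO basis, at B3LYP-D3(BJ)/def2-SVP. The bonds to ask about are C8-C5, which reaches the varied group through C8, and O1-C4, which reaches it through O1. The atoms to ask about are those four carbons and oxygens of the new bonds. The two members are about the same in the mean share of their change in bond order that the two forming bonds have made, the charge on C8, the charge on O1, the charge on C5, the charge on C4 and the synchronicity, all at the transition state.

Beyond the saddle point, the path ends at the products `CCN1C[C@]2([N+](=O)[O-])CCC[C@@H]2O1` and `O=[N+]([O-])[C@@]12CCC[C@@H]1ON(C1CC1)C2`. For the whole step, the reaction energy in electronic energy between the separate, relaxed molecules of the two sides at ωB97M-V/def2-TZVP//B3LYP-D3(BJ)/def2-SVP in the gas phase for the cyclopropyl member, -39.9 kcal/mol, is lower than that for the ethyl member, -38.8 kcal/mol. The energies of the geometry's own method give a second view of the same pair of structures: the barrier in electronic energy above the separated molecules at B3LYP-D3(BJ)/def2-SVP in the gas phase for the cyclopropyl member, -0.7 kcal/mol, is higher than that for the ethyl member, -3.0 kcal/mol.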